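As drawn, the azide `[N-:5]=[N+:8]=[N:6]c1ccc(C(F)(F)F)cc1` carries its three nitrogens N6, N8 and N5 on a benzene ring, N6 being the atom joined to the ring and N5 the terminal one; a trifluoromethyl group sits opposite the azide on that ring. The alkene `[CH2:9]=[CH:7]OC` bears a methoxy group on C7, while C9 is an unsubstituted methylene end. In the product `CO[C@@H:7]1[CH2:9][N:6](c2ccc(C(F)(F)F)cc2)[N:8]=[N:5]1` the two new bonds are N6-C9 and N5-C7, and the reacting atoms form a ring of five atoms at the transition state.

From these structures the forecaster reasoned that the trifluoromethyl group would pull electron density out of the azide. It reasoned that the methoxy group would feed the alkene, so that the pairing should bring the barrier under that of an unsubstituted aryl azide. The forecaster thought that the azide would still give up stabilisation on the way to the saddle point, and that the alkene would have to distort. For the reaction energy the forecaster argued that trading two pi bonds for two sigma bonds should release energy, but that the remaining azo linkage and the lost conjugation with the aryl ring should keep the release moderate.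

A convention is needed at this point: unless something else is named, an energy here is an electronic energy at ωB97M-V/def2-TZVP on geometries from B3LYP-D3(BJ)/def2-SVP in the gas phase, and a barrier is counted from the separated molecules. For this saddle point the calculation finds a barrier of 23.6 kcal/mol in electronic energy above the separated molecules at ωB97M-V/def2-TZVP//B3LYP-D3(BJ)/def2-SVP in the gas phase. On the height of the step, the blind forecast of 18.0 kcal/mol for the barrier in electronic energy above the separated molecules at ωB97M-V/def2-TZVP//B3LYP-D3(BJ)/def2-SVP in the gas phase lies 5.6 kcal/mol under the calculated value. The product side is described by a reaction energy of -29.8 kcal/mol in electronic energy between the separate, relaxed molecules of the two sides at ωB97M-V/def2-TZVP//B3LYP-D3(BJ)/def2-SVP in the gas phase. The blind forecast of -26.0 kcal/mol for the reaction energy in electronic energy between the separate, relaxed molecules of the two sides at ωB97M-V/def2-TZVP//B3LYP-D3(BJ)/def2-SVP in the gas phase lies 3.8 kcal/mol over the calculated value.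

The same saddle point can be quoted with other numbers: with the saddle point and the minima on both sides kept as optimised at B3LYP-D3(BJ)/def2-SVP, the barrier in electronic energy above the separated molecules in the gas phase comes to 16.9 kcal/mol at B3LYP-D3(BJ)/def2-SVP, 20.0 kcal/mol at B3LYP-D3(BJ)/def2-TZVP, 17.1 kcal/mol at PBE0-D3(BJ)/def2-SVP and 23.6 kcal/mol at ωB97M-V/def2-TZVP. Against the geometry's own level, going from B3LYP-D3(BJ)/def2-SVP to B3LYP-D3(BJ)/def2-TZVP//B3LYP-D3(BJ)/def2-SVP, in electronic energy in the gas phase, raises the barrier, counted from the separated molecules, by 3.1 kcal/mol. With the other functional, going from B3LYP-D3(BJ)/def2-SVP to PBE0-D3(BJ)/def2-SVP//B3LYP-D3(BJ)/def2-SVP, in electronic energy in the gas phase, moves the barrier, counted from the separated molecules, by 0.2 kcal/mol, which counts as about the same.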